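`CC(C)(C)[C@H]1C[C@H:3]2[N:2]=[N:8][C@@H:5]1[CH:9]=[N:6]2>>CC(C)(C)[C@H]1C[CH:3]=[N:6][CH:9]=[CH:5]1.[N:8]#[N:2]`

`CC(=O)O[C@H]1C[C@H:3]2[N:2]=[N:8][C@@H:5]1[CH:9]=[N:6]2>>CC(=O)O[C@H]1C[CH:3]=[N:6][CH:9]=[CH:5]1.[N:8]#[N:2]`

The two reactions shown share their class: either one, taken from left to right as drawn, is a retro-Diels-Alder loss of dinitrogen from the bridged adduct of an azine and an alkene or allene.

The tert-butyl member carries a tert-butyl group on the ring carbon where the acetoxy member carries an acetoxy group, bound through its oxygen, and that is the single change between the two structures. The left-hand side of each reaction holds one bicyclic molecule: bridgehead carbons C3 and C5 are linked by three two-atom bridges, namely N2 and N8 joined by a double bond, C9 and N6 joined by a double bond, and the group-bearing carbon joined to a methylene carbon. The right-hand side holds two molecules: a monocyclic six-membered ring containing C3, N6, C9 and C5, and dinitrogen, made up of N2 and N8. In both reactions C5-N8 and N2-C3 break. C5-C9 rises to a double bond, and C3-N6 rises to a double bond. N6-C9 drops to a single bond, and N8-N2 rises to a triple bond. On both sides the group stands on a carbon bonded directly to C5, which places it next to an atom whose bonds change. One methylene carbon lies between that group-bearing carbon and C3.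

A difference of 1.0 kcal/mol or less is too close to call; above that, the lower reaction energy is the more negative or less positive one; right-hand side less left-hand side, taken between the separate, relaxed molecules of the two sides: that is either member's reaction energy; what is compared throughout is the electronic reaction energy at B3LYP-D3(BJ)/def2-SVP; reactants and products keep their gas-phase structures, and the solvent model is applied to these in a single-point calculation.

The tert-butyl member has a reaction energy of -30.8 kcal/mol in the gas phase, the acetoxy member one of -31.5 kcal/mol: too close to call, the difference being 0.7 kcal/mol.

In a conductor-like polarizable continuum model of acetonitrile the tert-butyl member shows a reaction energy of -28.0 kcal/mol, the acetoxy member one of -29.4 kcal/mol, so that the acetoxy member lies 1.4 kcal/mol lower.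

Subtracting the tert-butyl member's reaction energy from the acetoxy member's gives the energy of a formal exchange: the acetoxy member's reaction forwards, the tert-butyl member's backwards.

Putting the conductor-like model of acetonitrile in place of the gas phase shifts the tert-butyl member's reaction energy by +2.8 kcal/mol and the acetoxy member's by +2.1 kcal/mol; the difference was -0.7 kcal/mol and becomes -1.4 kcal/mol: a change of 0.7 kcal/mol.

Within the class (416 counted pairs from 385 reactions), one reaction energy shifts by 2.4 kcal/mol and a pair's difference by 0.3 kcal/mol (median sizes); in eight pairs out of ten the difference changes by 0.7 kcal/mol at most; ranking is possible in the gas phase for 191 pairs: in the conductor-like model of acetonitrile the ranking comes out the same in 157, opposite in none, too close to call in 34; this pair is one of the pairs counted for the class.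

Looking ahead to the next pair of this class, take the difference as it stands in the gas phase and use that value in the conductor-like model of acetonitrile: eight pairs out of ten stay within 0.7 kcal/mol; the lower member stays the lower in 157 of 191 pairs that can be ranked; for a single reaction energy the median shift is 2.4 kcal/mol: at least twice a difference's 0.3 kcal/mol; what is measured is the change of medium, not the error of the continuum model.

In this pair the difference changes by 0.7 kcal/mol, within the rule's 0.7 kcal/mol; no ranking can be given in the gas phase; in the conductor-like model of acetonitrile the acetoxy member is the lower.

How often such an estimate holds was counted on some computed cases of the class; for further cases it may hold less often.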